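`O=[c:1]1[o:8][n:5][c:3](-[c:2]2cccc(-c3ccncc3)c2)[o:7]1`

The reactant is a five-membered ring of C1, O8, N5, C3 and O7. C1 carries an exocyclic carbonyl oxygen and is bonded to both ring oxygens, O7 and O8. N5 is bonded to O8 and to C3, and C3 bears the aryl group through C2, a benzene ring that holds a pyridyl ring in the meta position to C2. The reaction as drawn is `O=[c:1]1[o:8][n:5][c:3](-[c:2]2cccc(-c3ccncc3)c2)[o:7]1>>O=[C:1]=[O:8].c1cc(-c2ccncc2)c[c:2]([N:5]=[C:3]=[O:7])c1`. The step drawn here, read from left to right, is a loss of carbon dioxide from a dioxazolone to an isocyanate (the Lossen type).

C2 is joined to C3 in the reactant and to N5 in the isocyanate, so C2-N5 forms and C2-C3 breaks. N5-O8 and C1-O7 break as well, and C1 leaves with O8 and the carbonyl oxygen as carbon dioxide.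

From these structures the forecaster reasoned that N5-O8 was the weakest link of the ring and would trigger the reaction. Stretching N5-O8 should build electron deficiency at N5. The forecaster expected the cleavage of N5-O8 to lead and the shift of C2 to follow. The transition state would then be dominated by stretching of N5-O8 and C1-O7, with C2-C3 largely intact and C2-N5 only beginning to form. The forecaster concluded that the migration would finish past the saddle, so that the path would run in two distinguishable stages through one saddle. The saddle should sit roughly midway, since N5-O8 should be substantially broken and C2-N5 should be far from formed. The forecaster reasoned that heating would be needed to lose carbon dioxide, and it guessed at the height of a barrier for a concerted path of this kind.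

Now the calculation. The level is B3LYP-D3(BJ)/def2-SVP in the gas phase and the energies are given in electronic energy, unless something else is named; a barrier is counted from the minimum at the reactant end of the path. By bond order is meant the Wiberg bond order in the IAO basis, by charge the IAO charge.

Where on the path does the transition state lie? The transition state comes at 36% of the stretch of the path in which the bonds change. The blind forecast that the transition state would be central holds: the four forming and breaking bonds have made 45% of their change in bond order at the transition state, on average: by that measure (under 40% early, over 60% late) it is central; where it lies on the way, in per cent of the stretch, is another measure. Around N5 and C2, 36% into the stretch of the path in which the bonds change, the electronic energy at B3LYP-D3(BJ)/def2-SVP in the gas phase stands at 42.3 kcal/mol above the minimum at the reactant end of the path; C2-N5 is 2.15 Å long (bond order 0.17), C2-C3 is 1.53 Å long (0.85), N5-O8 is 1.93 Å long (0.35), C1-O7 is 2.14 Å long (0.20). At the transition state, N5-O8 is further along than C2-N5, and at the transition state, C1-O7 is further along than C2-C3.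

For the height of this saddle the calculation gives a barrier in electronic energy above the minimum at the reactant end of the path at ωB97M-V/def2-TZVP//B3LYP-D3(BJ)/def2-SVP in the gas phase that comes to 44.9 kcal/mol, and beside it stands a barrier in electronic energy above the minimum at the reactant end of the path at B3LYP-D3(BJ)/def2-SVP in the gas phase that comes to 42.3 kcal/mol. The blind forecast of 33.0 kcal/mol for the barrier in electronic energy above the minimum at the reactant end of the path at B3LYP-D3(BJ)/def2-SVP in the gas phase was 9.3 kcal/mol too low.

In what order do N5-O8 and C2-C3 change along the path? The blind forecast that N5-O8 would change before C2-C3 along the path holds: along the path C2-C3 lags behind N5-O8. N5-O8 is half changed at 30% of the stretch of the path in which the bonds change, and C2-C3 is half changed at 61% of that stretch. Along the path C2-C3 lags behind C1-O7. On the shape of the path, the blind forecast that the path would run in two stages does not hold: along the path the bonds change in one stage.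

Attention then moves to C2-N5 and C2-C3: 98% into the stretch of the path in which the bonds change, the electronic energy at B3LYP-D3(BJ)/def2-SVP in the gas phase stands at 15.6 kcal/mol below the minimum at the reactant end of the path; C2-N5 is 1.45 Å long (bond order 0.93), C2-C3 is 2.03 Å long (0.09), N5-O8 is 2.72 Å long (0.00), C1-O7 is 2.58 Å long (0.01). At 98% of that stretch the path is not yet at its end: the energy there lies 30.5 kcal/mol above the minimum at the product end of the path. The step has a reaction energy in electronic energy between the minima at the two ends of the path at B3LYP-D3(BJ)/def2-SVP in the gas phase that comes to -46.1 kcal/mol.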